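Notes to self, for this step: `c1(-c2ccc(CNC(=O)c3c(C)oc[c:9](c3=O)[O-:1])cc2)ccccc1.C[CH2:6][Br:8]>>C(c1ccc(-c2ccccc2)cc1)NC(=O)c1c(C)oc[c:9]([O:1][CH2:6]C)c1=O.[Br-:8]`.

The forecaster pictured O1 attacking C6 from the back and expelling bromide. The step is a halide displacement at carbon by an aryloxide.

First, what the drawing gives. The substrate has a six-membered ring with one ring oxygen. That ring carries a methyl group, a ring carbonyl and an amide side chain that ends in a biphenyl unit. O1 is bonded to C9 and bears the negative formal charge. The bromoethane contributes C6, a methylene carbon bonded to Br8 and to a methyl group. In the product O1-C6 is a new bond and C6-Br8 is lost.

Back to the forecast. The forecaster judged O1 a fairly weak nucleophile for an oxygen anion. It reasoned, mistakenly, that the charge on O1 would spread through C9 into the ring carbonyl; resonance instead carries that charge onto the ring CH next to C9. It thought the ring oxygen and the carboxamide group would help to stabilize that charge. This stabilized anion should lie well above the limit of a bare alkoxide. The forecaster expected the methyl group on C6 to slow the approach as well. The forecaster expected the transition state to lie above the separated reactants on the electronic surface. It argued that joining two species into one would add a free energy cost. The forecaster inferred its barrier from these two costs.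

For the geometry, the forecaster assumed a step only mildly favourable or nearly thermoneutral, so the transition state should be somewhat late. It expected C6-Br8 to be clearly stretched at that transition state. It expected O1-C6 to be fairly short there.

Now the calculation. The source of both energies and geometries is OrbMol v2, which is a neural network potential. Energies are gas-phase free energy (298 K, 1 atm, low modes after Grimme), measured from the separated molecules, if nothing else is said.

How high is the step? The calculation arrives at a barrier that comes to 15.9 kcal/mol, and the blind forecast of 21.0 kcal/mol for the barrier proved 5.1 kcal/mol too high. The step as a whole comes with a -5.5 kcal/mol reaction energy between the separate, relaxed molecules of both sides. The path started from one initial conformer.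

Next, the saddle point itself. Charges and Wiberg bond orders are from GFN2-xTB. The three reacting atoms there form an angle O1-C6-Br8 of 167° in the transition structure. The same structure carries an O1-C6 bond order of 0.29 at the transition state, a C6-Br8 bond order of 0.52 and a C9-O1 bond order of 1.33. On charge, the substrate has given up charge at the transition state, and the bromoethane has taken up charge at the transition state.

What about the lengths? The bond that breaks starts the comparison: the reactant side has C6-Br8 measuring 1.98 Å at the path's reactant end, and the optimised saddle point has C6-Br8 of length 2.46 Å in the transition structure. The forecast of 2.36 Å for C6-Br8 came out 0.10 Å too short.

The bond that forms comes last in these notes. The product has O1-C6 measuring 1.44 Å at the path's product end. The saddle point shows an O1-C6 separation of 2.05 Å at the saddle, and the forecast of 1.97 Å for O1-C6 ended up 0.08 Å too short. The potential was built to copy ωB97M-V in def2-TZVPD.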